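A: Start with the groups in the drawing: `C[Se@@:7](=[O:6])[C:5](C)(C)[CH2:8]C(F)F>>C[Se:7][OH:6].C[C:5](C)=[CH:8]C(F)F`. Se7 carries a methyl group and the oxygen O6, and it sits on C5. That carbon bears two methyl groups. Its neighbour C8 carries a difluoromethyl group and the hydrogen H8.

B: Which bonds have to change?

A: H8-O6 forms, and H8-C8 and C5-Se7 break. C8-C5 rises to a double bond, and Se7-O6 drops to a single bond.

B: Does C8 give up both of its hydrogens?

A: Only H8 moves. On the right side, C8 keeps its other hydrogen, and Se7 keeps its methyl group and O6.

A: As drawn, from left to right, this step is a selenoxide syn elimination.

B: What would one expect from the structures alone?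

A: The forecaster reasoned that the oxygen was held close to the hydrogen it removes. The forecaster reasoned that the carbon-selenium bond was long and weak to begin with. The two methyl groups on C5 should stabilize partial positive character there. The fluorines should make H8 more acidic and easier for the oxygen to take. The forecaster concluded that the barrier would be low.

B: And the shape of the saddle point, on that reasoning?

A: The forecaster judged that the tertiary carbon would let C5-Se7 loosen early. The forecaster pictured H8 roughly midway between C8 and O6. The forecaster concluded that C5-Se7 would be further along than H8-O6.

B: What does the optimised structure look like?

A: The transition state has H8-O6 at 1.28 Å and H8-C8 at 1.33 Å and C5-Se7 at 2.50 Å at the transition state. The forecast of 1.30 Å for H8-O6 was 0.02 Å too long, which counts as a hit. For the carbon-selenium bond, the forecast of 2.40 Å for C5-Se7 was 0.10 Å too short, which counts as a hit.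

B: And the distances at the ends of the path?

A: The reactant has an H8-C8 distance of 1.11 Å at the reactant end of the path and a C5-Se7 distance of 2.07 Å. On the other side stands an H8-O6 distance of 0.97 Å at the product end of the path.

B: How far has each bond come at the saddle point?

A: Charges are IAO charges and bond orders are Wiberg bond orders in the IAO basis, at B3LYP-D3(BJ)/def2-SVP. H8-O6 has made 46% of its change in bond order at the transition state; H8-C8 has made 47% of its change in bond order; C5-Se7 has made 43% of its change in bond order. Along the path H8-C8 and H8-O6 change together, and at the transition state, H8-C8 and H8-O6 are about equally far along.

B: What about the carbon-selenium bond set against the forming oxygen-hydrogen bond?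

A: The blind forecast that C5-Se7 would be further along than H8-O6 at the transition state stays open: the calculation does not settle it.

B: Where does that put the saddle point along the path?

A: This is a central transition state, and the path has a single stage.

B: How high is it, then?

A: Here the level is M06-2X/def2-TZVP//B3LYP-D3(BJ)/def2-SVP in the gas phase, energies are told in free energy (harmonic, 1 atm) and a barrier is measured from the minimum at the reactant end of the path, save where something else is named. The calculation gives a barrier of 15.6 kcal/mol above the minimum at the reactant end of the path, in free energy (harmonic, 1 atm) at M06-2X/def2-TZVP//B3LYP-D3(BJ)/def2-SVP in the gas phase. The blind forecast of 17.0 kcal/mol for the barrier in free energy (harmonic, 1 atm) above the minimum at the reactant end of the path at M06-2X/def2-TZVP//B3LYP-D3(BJ)/def2-SVP in the gas phase was 1.4 kcal/mol too high, which counts as a hit.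

B: Where does the step end?

A: It ends at a reaction energy of -11.4 kcal/mol between the minima at the two ends of the path, in free energy (harmonic, 1 atm) at M06-2X/def2-TZVP//B3LYP-D3(BJ)/def2-SVP in the gas phase.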